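`C/[C:8]([N:5]=[N+:2]=[N-:4])=[N:1]\c1cc(F)cc(F)c1`

How does the open-chain azide in this step become a five-membered ring, and how high is the barrier on the way?

C8 is the centre of the reactant. It carries a methyl group, it is joined to the azide chain through N5, and it has a double bond to N1. N1 carries an aryl ring with two fluorine atoms, both meta to N1. The azide chain runs N5, N2, N4, with a formal positive charge on N2 and a formal negative charge on N4. The chain is bound to C8 through N5 alone, and N4 at its open end carries no other atom. Read along the backbone, N1 and N4 are the two ends of a chain of five atoms: N1, C8, N5, N2, N4.

The step as drawn, with labels on the reacting atoms, is `C/[C:8]([N:5]=[N+:2]=[N-:4])=[N:1]\c1cc(F)cc(F)c1>>C[c:8]1[n:5][n:2][n:4][n:1]1-c1cc(F)cc(F)c1`.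

As drawn, from left to right, this step is an azide-tetrazole ring closure.

The product as drawn has a five-membered ring of one carbon and four nitrogen atoms, and it bears no formal charges. Going round that ring from the carbon with the methyl group, the atoms are C8, N5, N2, N4 and N1. The methyl group stays on C8 and the aryl ring stays on N1.

N1-N4 is the one bond that forms, and no bond breaks. By bond order is meant the Wiberg bond order in the IAO basis. The bond order of C8-N5 goes up in the calculation, and those of N1-C8 and N2-N4 go down.

This leaves three questions. Where on the stretch in which the bonds change does the transition state lie? How high is it? Does the path run in one stage or in several?

Barriers are counted from the minimum at the reactant end of the path; unless something else is named they are given in electronic energy, in the gas phase, at B3LYP-D3(BJ)/def2-SVP.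

The atoms to look at are N1 and N4, which carry no bond to each other in the reactant. 1% into the stretch of the path in which the bonds change, the electronic energy at B3LYP-D3(BJ)/def2-SVP in the gas phase stands at 11.3 kcal/mol above the minimum at the reactant end of the path; N1-N4 is 2.49 Å long (bond order 0.11).

Next comes the top of the climb. The transition state comes at 34% of the stretch of the path in which the bonds change. Judged by how far the bond changes have come, the transition state is early. The saddle point stands at a barrier of 14.8 kcal/mol in electronic energy above the minimum at the reactant end of the path at B3LYP-D3(BJ)/def2-SVP in the gas phase. The second level of the calculation gives a barrier of 15.7 kcal/mol in electronic energy above the minimum at the reactant end of the path at ωB97M-V/def2-TZVP//B3LYP-D3(BJ)/def2-SVP in the gas phase. As for the shape of the whole profile, the path runs in one stage.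

Where along the stretch does the new bond pass the middle of its change? N1-N4 reaches half of its change at 58% of the stretch of the path in which the bonds change.

Then the same pair of atoms is the thing to look at once more.

96% into the stretch of the path in which the bonds change, the electronic energy at B3LYP-D3(BJ)/def2-SVP in the gas phase stands at 3.4 kcal/mol below the minimum at the reactant end of the path; N1-N4 is 1.46 Å long (bond order 1.08). At 96% of that stretch the path is not yet at its end: the energy there lies 6.7 kcal/mol above the minimum at the product end of the path. The step as a whole has a reaction energy of -10.1 kcal/mol in electronic energy between the minima at the two ends of the path at B3LYP-D3(BJ)/def2-SVP in the gas phase.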